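`CC(C)[C:9]1=[CH:1][CH2:4][S:2](=O)(=O)[C@H:8]1C`

The bonds that have to break are C4-S2 and C8-S2, the two links from sulfur to carbon in `CC(C)[C:9]1=[CH:1][CH2:4][S:2](=O)(=O)[C@H:8]1C>>CC(C)/[C:9]([CH:1]=[CH2:4])=[CH:8]/C.O=[S:2]=O`. As drawn, from left to right, this step is a cheletropic loss of sulfur dioxide from a 3-sulfolene to a diene. No pair of atoms that stands unbonded on the left is joined on the right. The left side is one molecule, a five-membered ring of four carbons and one sulfur, with two oxygen atoms on the sulfur and one carbon-carbon double bond in the ring. C9 and C1 are the two ends of that double bond, and C9 bears an isopropyl group. C4 is a methylene carbon, bonded to sulfur on the left. C8 bears a methyl group and one hydrogen, and it is the stereocentre of the ring. The right side is two molecules. One is an open-chain diene: C4-C1 rises to a double bond, C9-C8 rises to a double bond, and C1-C9 drops to a single bond. C4 ends as a methylene end of the diene. C8 is no longer a stereocentre; it is an alkene carbon, and the C9-C8 double bond is drawn with the methyl group on the same side as C1 and opposite the isopropyl group. The other molecule is sulfur dioxide, which holds S2 and has no bond to carbon. The level is B3LYP-D3(BJ)/def2-SVP in the gas phase, for geometries and harmonic frequencies too; the two reaction energies told here are taken between the separate, relaxed molecules of the two sides, as the product side's energy less the reactant side's; in this class one molecule becomes two; each species counts as an ideal gas at 1 atm, 298.15 K. The correction of this step is -16.4 kcal/mol: its reaction energy is 12.4 kcal/mol in electronic energy and -4.0 kcal/mol in free energy. One molecule ends as two, so vibration has turned into free motion: the entropy term alone comes to -14.0 kcal/mol; the rest of the correction, -2.4 kcal/mol, is zero-point energy and thermal enthalpy. Taking every class together, over 8,144 computed steps in which one molecule becomes two, none larger than 24 non-hydrogen atoms, the median correction is -15.1 kcal/mol, four in five from -17.1 kcal/mol to -13.3 kcal/mol; so a step of no known class is estimated by its electronic reaction energy less 15.1 kcal/mol, with 2.0 kcal/mol as the margin. That margin comes from the steps counted, most of which lose a small molecule, and does not hold for every class: many steps that split a molecule take off about 18 kcal/mol. In this one class 493 steps are counted: median correction -16.5 kcal/mol, four fifths of them between -17.4 kcal/mol and -15.9 kcal/mol; this step's own correction lies inside that range. With the class known, take 16.5 kcal/mol off a further step's electronic reaction energy to get the one in free energy, with a margin of 0.9 kcal/mol, that range's farthest reach from its median; what the margin covers is the correction's spread, not the error of a reaction energy. On this step the coarser rule gives -2.7 kcal/mol against -4.0 kcal/mol computed: 1.3 kcal/mol apart, inside the coarser rule's margin of 2.0 kcal/mol. The class's rule, worked likewise: 12.4 kcal/mol less 16.5 kcal/mol gives -4.1 kcal/mol, 0.1 kcal/mol from the computed -4.0 kcal/mol, inside the class's margin of 0.9 kcal/mol; here the class's rule comes nearer. B3LYP-D3(BJ)/def2-SVP puts this step's electronic reaction energy too low: on the same geometries ωB97M-V/def2-TZVP gives +21.5 kcal/mol. In free energy that makes +5.1 kcal/mol, which is uphill, not downhill.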